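Which bonds have to be made and broken on the way from these two molecules to the ring in `CC[C:10](=[C:4]=[O:2])[C:8](C)=[O:9].C[C:1]#[CH:6]>>CC[c:10]1[c:4](=[O:2])[cH:6][c:1](C)[o:9][c:8]1C`?

The step drawn here, read from left to right, is a [4+2] cycloaddition of an alpha-oxoketene with an alkyne to a 4H-pyran-4-one.

Two bonds have to be made, O9-C1 and C4-C6, and none of the drawn bonds breaks outright. Every other change is a change of bond order between atoms that stay bonded. Take the two molecules in turn.

The alpha-oxoketene `CC[C:10](=[C:4]=[O:2])[C:8](C)=[O:9]` has C10 at its centre. C10 carries an ethyl group, is double-bonded to C4 and is single-bonded to C8. C4 is double-bonded to O2, and this is the ketene unit. C8 carries a methyl group and a double bond to O9, and this is the ketone unit. The four atoms O9, C8, C10 and C4 make an open chain, with O9 at one end and C4 at the other.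

The alkyne `[CH:6]#[C:1]C` has a triple bond between C1 and C6. C1 carries a methyl group and C6 carries a hydrogen.

The two ends of the open chain meet the two alkyne carbons: O9 bonds to C1, the carbon with the methyl group, and C4 bonds to C6, the carbon with the hydrogen. Within the ketene molecule, C8-C10 rises to a double bond, O9-C8 drops to a single bond and C10-C4 drops to a single bond. Within the alkyne, C1-C6 is a double bond as drawn on the product side. C4 is drawn with a double bond to O2 on both sides of the arrow.

The product `CC[c:10]1[c:8](C)[o:9][c:1](C)[cH:6][c:4]1=[O:2]` has a new ring of six atoms, five carbons and one oxygen. O9 now bears C1 and C8 as the ring oxygen, and C4 is the ring carbonyl carbon between C10 and C6.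

Counted from the separated molecules; in this class two molecules meet at the saddle point; all at B3LYP-D3(BJ)/def2-SVP in the gas phase, the geometries and harmonic frequencies too.

The energy that vibrations keep at absolute zero, the zero-point energy, differs between starting point and saddle point: that difference is added.

A correction of +0.9 kcal/mol leads from 16.0 kcal/mol in electronic energy to 16.9 kcal/mol with zero-point energy.

Over 239 counted reactions of the class: a median of +1.0 kcal/mol, +0.7 kcal/mol to +1.3 kcal/mol for four in five.

Adding 1.0 kcal/mol to the electronic barrier of each of these reactions gave the one with zero-point energy to within 0.3 kcal/mol in at least four cases in five: the margin to keep.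

For this reaction the sum is 17.0 kcal/mol, the computed barrier 16.9 kcal/mol: a gap of 0.1 kcal/mol, inside the margin.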